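`C[N+:1]([CH-:7][C:3](C(F)F)=[CH2:5])=[CH2:4]`

In the reactant, a methyl group sits on N1 and a difluoromethyl group on C3, while the other reacting carbons bear hydrogen and no further substituent: C4 and C5 are methylene ends, and C7 holds one hydrogen. The reaction as drawn is `C[N+:1]([CH-:7][C:3](C(F)F)=[CH2:5])=[CH2:4]>>C[N:1]1[CH:7]=[C:3](C(F)F)[CH2:5][CH2:4]1`. As drawn, from left to right, this step is a 1,5-electrocyclisation of a C-vinyl azomethine ylide. The reactant is an open chain of five atoms, running C4, N1, C7, C3, C5, with a methylene carbon at each end. N1 carries the formal positive charge and is double-bonded to C4. C7, singly bonded to N1 and to C3, carries the formal negative charge. C3 is double-bonded to C5. The difluoromethyl group therefore stands on the inner carbon of the vinyl unit, next to C7 and to the C5 end, and the methyl group stands on the nitrogen between C4 and C7. Neither substituent stands on an atom of the bond that is to form. Joining the two ends of the chain gives C4-C5, the one new bond of the step, and no bond breaks. Three bonds change their order in the same step. N1-C4 drops to a single bond. C3-C5 drops to a single bond. C7-C3 rises to a double bond. The product `C[N:1]1[CH:7]=[C:3](C(F)F)[CH2:5][CH2:4]1` is a neutral five-membered ring with one nitrogen; its ring double bond carries the difluoromethyl group at C3 and one hydrogen at C7, and the formal charges of N1 and C7 are gone. On geometries from B3LYP-D3(BJ)/def2-SVP throughout: electronic energies in the gas phase, with barriers from the reactant at its lowest located minimum. From M06-2X/def2-TZVP to ωB97M-V/def2-TZVP this step's barrier goes from 11.0 kcal/mol to 9.6 kcal/mol: by -1.4 kcal/mol. That move has a median of -1.6 kcal/mol in its class (93 steps computed alike) and runs from -2.4 kcal/mol to -1.4 kcal/mol in eight of ten: this step lies at the upper edge of that span. The barrier at M06-2X/def2-TZVP with the class's median added came within 0.8 kcal/mol of the barrier at ωB97M-V/def2-TZVP in eight of ten or more of these steps: allow for as much on a next step of the class. For this step the sum is 9.4 kcal/mol and the barrier at ωB97M-V/def2-TZVP 9.6 kcal/mol: 0.2 kcal/mol apart, within the allowance; with nothing added the two barriers lie 1.4 kcal/mol apart; this step is one of the 93 steps counted.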